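`C[Si](C)(C)[c:5]1c(=O)o[cH:6][cH:8][cH:1]1.FC(F)[C:9]#[CH:7]`

A trimethylsilyl group sits on C5 and a difluoromethyl group on C9 in the step as drawn: `C[Si](C)(C)[c:5]1c(=O)o[cH:6][cH:8][cH:1]1.FC(F)[C:9]#[CH:7]>>C[Si](C)(C)[C@@:5]12C(=O)O[C@@H:6]([CH:8]=[CH:1]1)[CH:7]=[C:9]2C(F)F`. The step drawn here, read from left to right, is a Diels-Alder reaction of a 2-pyrone with an alkyne.

The pyrone `C[Si](C)(C)[c:5]1[cH:1][cH:8][cH:6]oc1=O` is a six-membered ring of five carbons and one oxygen. Going round it from the silyl-bearing carbon, C5 is bonded to the carbonyl carbon of the ring ester, that carbon to the ring oxygen, the ring oxygen to C6, C6 to C8, C8 to C1, and C1 back to C5. C5 carries no hydrogen; C1, C8 and C6 each carry one. The four carbons C5, C1, C8 and C6 make up the diene, with double bonds C5-C1 and C8-C6 and the single bond C1-C8 between them. The alkyne `[CH:7]#[C:9]C(F)F` is terminal: C7 bears a hydrogen, and C9 bears the difluoromethyl group, whose carbon carries two fluorines and one hydrogen.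

Two bonds form, C5-C9 and C6-C7, so the silyl-bearing end of the diene meets the substituted alkyne carbon, and the end bonded to the ring oxygen meets the terminal carbon. C5-C1 drops to a single bond, C8-C6 drops to a single bond, C1-C8 rises to a double bond, and the triple bond C9-C7 becomes a double bond. In the product `C[Si](C)(C)[C@@:5]12[CH:1]=[CH:8][C@@H:6]([CH:7]=[C:9]1C(F)F)OC2=O` a new six-membered carbocycle runs through C5, C1, C8, C6, C7 and C9, and the ring ester spans C5 and C6 as a bridge. C5 now bears the silyl group, the carbonyl carbon, C1 and C9; C6 bears its hydrogen, the ring oxygen, C8 and C7.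

Barriers from the separated molecules, in electronic energy, in the gas phase, on geometries optimised at B3LYP-D3(BJ)/def2-SVP. +5.9 kcal/mol: by so much this step's barrier moves from B3LYP-D3(BJ)/def2-SVP, 16.1 kcal/mol, to ωB97M-V/def2-TZVP, 22.0 kcal/mol. In its class, 163 steps computed alike, the same change comes to +4.7 kcal/mol in the median and to between +4.0 kcal/mol and +7.1 kcal/mol in eight of ten: this step lies inside that span. In eight of ten or more of these steps the class's median, added to the barrier at B3LYP-D3(BJ)/def2-SVP, gave the barrier at ωB97M-V/def2-TZVP to within 2.4 kcal/mol: on a next step of the class computed alike allow for that much. On this step itself 16.1 kcal/mol with the median added gives 20.8 kcal/mol, 1.2 kcal/mol from the 22.0 kcal/mol at ωB97M-V/def2-TZVP: within that allowance; taken as it is, the barrier at B3LYP-D3(BJ)/def2-SVP misses that at ωB97M-V/def2-TZVP by 5.9 kcal/mol; this step is one of the 163 steps counted.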